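The bonds that change can be read directly off the labelled equation `C[C@@H:7](C#N)[NH:5][CH3:8]>>C[C:7](=C=[N-])[NH:5][CH2+:8].[H][H]`. As drawn, the reactant is a secondary amine carrying a methyl group and a carbon that holds a methyl group, a cyano group and one hydrogen. The bonds C8-H8 and C7-H7 break and H8-H7 forms, which releases dihydrogen and leaves a fragment drawn with a cationic methylene end and an anionic nitrogen terminus. In the calculation, where the path ends, the product molecules lie side by side in one complex.

In e, and in the order reactant end of the path, transition state, product end, the named atoms bear these IAO charges, at B3LYP-D3(BJ)/def2-SVP: C8 -0.27, -0.25, -0.31; H8 0.10, -0.02, -0.01; H7 0.12, -0.01, 0.00; C7 -0.01, -0.01, -0.06; N5 -0.39, -0.19, -0.07. H7 is the hydrogen on the carbon that bears the cyano group, and H8 is one hydrogen of the methyl group on nitrogen; on the way to the transition state H7 and H8 have become more negative by 0.13 e and 0.12 e: the two largest such shifts among the named atoms. N5 is the amine nitrogen, which links the two carbon atoms that give up these hydrogens and keeps its own hydrogen on both sides of the equation; among the named atoms N5 has become more positive by 0.20 e on the way to the transition state, more than any other. Of the whole shift in charge on the named atoms the larger part lies before the transition state.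

Once more in the order reactant end of the path, transition state, product end, the bonds that change have these Wiberg orders (IAO basis, at B3LYP-D3(BJ)/def2-SVP): H8-H7 0.00, 0.59, 0.99; C8-H8 0.95, 0.35, 0.01; C7-H7 0.90, 0.31, 0.01; C8-N5 1.03, 1.30, 1.45. In the drawing, where C8-N5 stays single although its computed order rises, the bond from C7 to the cyano carbon becomes double and the nitrile triple bond drops to a double bond. Over the bonds that form or break (H8-H7, C8-H8 and C7-H7), and not over those that only change their order, the synchronicity at the transition state comes to 0.97; at 1 all of them would have gone through the same share of their change in bond order. Reactant end of the path, transition state, product end: in that order, the sum of the Wiberg orders of the changing bonds that end at one atom: H7 (H8-H7 and C7-H7): 0.90, 0.90, 1.00, the transition state's neither the lowest nor the highest of the three by as much as 0.10; H8 (H8-H7 and C8-H8): 0.95, 0.94, 1.00, all three within 0.10 of each other. For the release of dihydrogen from C7 and C8 the computed path shows a barrier in electronic energy above the minimum at the reactant end of the path at ωB97M-V/def2-TZVP//B3LYP-D3(BJ)/def2-SVP in the gas phase that comes to 69.5 kcal/mol.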